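`Brc1ccc(-c2cs[c:1]([NH:4][C:6]([N:3]3[CH2:2]COC[CH2:5]3)=[O:7])n2)cc1`

We start with a benzene ring carrying bromine, joined by a single bond to a thiazole ring. At the thiazole carbon between sulfur and ring nitrogen sits N4, which bears a hydrogen and the carbonyl carbon C6. C6 holds O7 and also N3, the nitrogen of a morpholine ring, whose oxygen lies across the ring from N3. Here is the whole molecule on the board: `Brc1ccc(-c2cs[c:1]([NH:4][C:6]([N:3]3[CH2:2]COC[CH2:5]3)=[O:7])n2)cc1`

We mark C6-N3 as the bond that moves. The step is a turn around the carbon-nitrogen bond of a urea. On one end of that bond we have O7 and N4 attached to C6; on the other end, the ring carbons C2 and C5 attached to N3. The thiazole, the benzene ring and the bromine ride along on the far side of N4, and we leave them out of the story for now. The neural network potential OrbMol v2 gave the geometries and energies.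

Now we put our questions on the board. Which ring carbon faces O7 at each end, and do the two ends differ as structures? What does N3 do as its ring carbons swing past the carbonyl? What happens to C6-N3 and C6-O7 at the saddle point? Does the neighbouring bond C6-N4 take part? And what does the trip cost, in electronic energy and in free energy?

We take the atoms first. C2 and C5 trade places: C2 is on the side of O7 before the turn, C5 after the turn. The drawing makes C2 and C5 equivalent: the two ends differ only in how the rest is folded. We track the angles next. The dihedral angle O7-C6-N3-C5 is about 165° before the turn, 61° at the transition state and about -15° after the turn. The torsion angle O7-C6-N3-C2 goes from about 15° through -60° in the transition state to about -170°. At the saddle point both groups on N3 lean toward O7, one on each face of the carbonyl plane. The angle sum at N3 moves from 354° through about 330° at the saddle to 355°. C6-N3 reads 1.43 Å in the transition state, against 1.37 Å before the turn and 1.37 Å after the turn. At the saddle point C6-O7 comes to 1.21 Å; it is 1.22 Å before the turn and 1.22 Å after the turn. The tilt about C6-N4, counted from flat, stays at about 0° throughout.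

OrbMol v2 was fitted to ωB97M-V in def2-TZVPD. We turn to the energies now. The zero is the first minimum, in gas-phase electronic energy, if nothing else is said. The trip costs a barrier of 7.5 kcal/mol in electronic energy, and we write beside it a free energy barrier of 8.3 kcal/mol at 298 K and one atmosphere (low modes treated after Grimme). A single initial conformer stands behind the barrier. The end minus the start comes to 0.0 kcal/mol in electronic energy, and the two count as level. The free energy of the step at 298 K comes to 0.2 kcal/mol. One route remains on the board. Just one of the two paths over the top was calculated.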